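At the reactant end of the path, before any bond has started to change, two separate molecules stand side by side, and the reaction as drawn is `C[C:9](=[O:4])[CH:6]=[C:1]=[O:3].CCO[C:7]#[CH:5]>>CCO[c:7]1[o:4][c:9](C)[cH:6][c:1](=[O:3])[cH:5]1`. As drawn, from left to right, this step is a [4+2] cycloaddition of an alpha-oxoketene with an alkyne to a 4H-pyran-4-one.

What is the alpha-oxoketene made of? O4 is the oxygen of a ketone, doubly bonded to C9. C9 carries a methyl group and is joined by a single bond to C6. C6 bears one hydrogen and is doubly bonded to C1, and C1 is doubly bonded to O3, which completes the ketene unit.

What is the alkyne made of? Its triple bond joins C7 and C5. C7 carries an ethoxy group through the ether oxygen, and C5 is the terminal carbon, with one hydrogen.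

Which atoms of the two molecules meet? O4 meets C7, and C1 meets C5. Two bonds form, O4-C7 and C1-C5, and no bond breaks as drawn.

What becomes of the bonds already there? O4-C9 drops to a single bond. C9-C6 rises to a double bond. C6-C1 drops to a single bond. C7-C5, a triple bond in the alkyne, is a double bond of the ring in the product as drawn.

What does the product look like? Its drawing holds a six-membered ring. Going round it, the atoms are O4, C7, C5, C1, C6 and C9. O4 is now the ring oxygen, bonded to both C7 and C9, and O3 stays on C1 as the oxygen of a ring carbonyl group.

What sits on the reacting atoms? C7 keeps the ethoxy group, and C9, on the other side of O4, keeps the methyl group. So both ring carbons next to the ring oxygen bear a substituent. C5 and C6 each keep their hydrogen, and these two flank C1. O4-C7 joins the ketone oxygen to the carbon bearing the ethoxy group, and C1-C5 joins the ketene carbon to the carbon bearing hydrogen.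

Counted from the complex of the two partners, the energies are electronic, at B3LYP-D3(BJ)/def2-SVP in the gas phase; how far a bond has come is measured by the share made of its change in Wiberg bond order from end to end of the path. 9.4 kcal/mol up to the saddle point, -67.3 kcal/mol from end to end of the path. The saddle point has O4-C7 at 2.69 Å (bond order 0.02) and C1-C5 at 2.14 Å (bond order 0.28). 13%: so far, on the mean, the two forming bonds have come at the saddle point; over 102 steps of the class, computed alike, the median is 24%, and the middle eight tenths run from 15% to 27%: this step lies under the lower end of that span. Of these steps the half with a reaction energy of -58.8 kcal/mol or under has its saddle points at a median of 21%, the other half at 26%: in this class the bonds have come less far at the saddle points of the more downhill steps; this step is of the more downhill half. Three classes, computed alike and ordered by their median reaction energies, each with that median and, behind it, the median of how far the bonds have come at its saddle points: this step's own class, 102 steps: -58.8 kcal/mol, 24%; 69 steps of the kind a ring closure of an alpha-diazoimine to a 1,2,3-triazole: -21.5 kcal/mol, 20%; 209 steps of the kind a [1,5]-sigmatropic shift of a silyl group around a cyclopentadiene ring: +1.8 kcal/mol, 51%. Of every 100 steps of this step's class 0 have the bond in O4-C7's place further along at the saddle point, 81 the one in C1-C5's place, and in 19 the two are level or no call can be made; in this step C1-C5 is the further along. On a next step of this step's class allow for 9 points to either side of the class's median: eight of ten or more of its steps lie within that; less far the more downhill that next step is.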